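Let us look at what sits on the reacting atoms in `[CH:1]#[N+:3][CH2-:5].O=C1OC[CH:8]=[CH:7]1>>O=C1OC[C@H:8]2[CH2:5][N:3]=[CH:1][C@@H:7]12`. C1 carries a hydrogen and is bound to N3, which holds the formal positive charge. N3 is bound in turn to C5, a methylene end with the formal negative charge. On the other side we have the ring `O=C1[CH:7]=[CH:8]CO1`, where C7 stands next to the carbonyl carbon and C8 next to the ring methylene that carries the oxygen. Two bonds form, C1-C7 and C5-C8. Now we make one change: an ethyl group replaces the hydrogen on C1, which gives `[CH2-][N+]#CCC`. The change sits directly on an atom that gains a bond.

What would one expect from these structures alone? The forecaster reasoned that a weak donor on C1 would raise the filled orbital of the dipole slightly and would favour the ethyl member a little. It reasoned that the ethyl group would stabilise the linear reactant, and that this gain would be partly lost as C1 bends toward a trigonal centre. The forecaster pictured the ethyl group close to the carbonyl and the ring methylene as C1 closes onto C7, and it expected repulsion there. It judged that these two effects would dominate. The forecaster concluded that the hydrogen member would have the lower barrier, by a definite gap.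

Unless something else is named, an energy here is an electronic energy at ωB97M-V/def2-TZVP on geometries from B3LYP-D3(BJ)/def2-SVP in the gas phase and a barrier is counted from the separated molecules. The blind forecast that the hydrogen member would have the lower barrier does not hold: the barrier in electronic energy above the separated molecules at ωB97M-V/def2-TZVP//B3LYP-D3(BJ)/def2-SVP in the gas phase for the ethyl member, 0.5 kcal/mol, is lower than that for the hydrogen member, 4.9 kcal/mol. On the size of the gap, the blind forecast of 1.5 kcal/mol for the gap by which the hydrogen member would lie below the other, both barriers taken in electronic energy above the separated molecules at ωB97M-V/def2-TZVP//B3LYP-D3(BJ)/def2-SVP in the gas phase, came out 5.9 kcal/mol too large. Read from one member to the other, the calculation has it that the barrier in electronic energy above the separated molecules at ωB97M-V/def2-TZVP//B3LYP-D3(BJ)/def2-SVP in the gas phase of the ethyl member lies 4.4 kcal/mol below that of the hydrogen member.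

Now we go to each transition state and take the new bonds one at a time. The charges are IAO charges and the bond orders are of Wiberg's kind, in the IAO basis, at B3LYP-D3(BJ)/def2-SVP. The transition state is early in both members. The ethyl group stands on C1. The bond to ask about now is C1-C7. C1-C7 at the transition state of the ethyl member, 2.45 Å, is longer than that bond at the transition state of the hydrogen member, 2.41 Å. At the other end of the chain we come to C5-C8, at the methylene end. C5-C8 at the transition state of the ethyl member, 2.53 Å, is longer than that bond at the transition state of the hydrogen member, 2.44 Å. Within each member we set the two distances side by side. C1-C7 at the transition state of the hydrogen member, 2.41 Å, and C5-C8, 2.44 Å, are about the same, and at the transition state of the hydrogen member, C5-C8 and C1-C7 are about equally far along. C5-C8 at the transition state of the ethyl member, 2.53 Å, is longer than C1-C7, 2.45 Å.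

Now the charges at the two ends of the chain, C1 and C5. The charge on C1 at the transition state of the hydrogen member, -0.07 e, is more negative than that at the transition state of the ethyl member, 0.10 e, and the charge on C5 at the transition state of the hydrogen member, -0.25 e, is more positive than that at the transition state of the ethyl member, -0.29 e. On the ring carbons, the two members are about the same in the charge on C7 and the charge on C8, all at the transition state. For the whole step, the reaction energy in electronic energy between the separate, relaxed molecules of the two sides at ωB97M-V/def2-TZVP//B3LYP-D3(BJ)/def2-SVP in the gas phase for the ethyl member, -76.3 kcal/mol, is lower than that for the hydrogen member, -73.3 kcal/mol.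

Does the C5-C8 distance at the transition state go along with the barrier here?

In this pair the lower barrier in electronic energy above the separated molecules at ωB97M-V/def2-TZVP//B3LYP-D3(BJ)/def2-SVP in the gas phase goes with the longer C5-C8 distance at the transition state.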